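Groups at the reacting atoms, read straight off the drawing: `C[Si](C)(C)[N:1]=[N+:6]=[N-:7].CS[C:2]#[CH:9]>>CS[c:2]1[n:1]([Si](C)(C)C)[n:6][n:7][cH:9]1`. As drawn, from left to right, this step is a 1,3-dipolar cycloaddition of an azide to an alkyne.

The azide is `C[Si](C)(C)[N:1]=[N+:6]=[N-:7]`, and its chain runs N1, N6, N7. N1 is the end that carries the trimethylsilyl group, bonded through silicon, and its only other neighbour is N6. N6 is the middle atom and carries the formal plus charge. N7 is the bare terminal atom, with the formal minus charge and no substituent at all.

The alkyne is `[CH:9]#[C:2]SC`, with a triple bond between C2 and C9 and two different ends. C2 carries the methylthio group, bonded through sulfur. C9 carries one hydrogen and nothing else. Each molecule therefore brings one substituted end and one end that is bare or bears only hydrogen.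

The pairing as drawn joins the two substituted ends: N1-C2 forms, between the silicon-bearing nitrogen and the sulfur-bearing carbon. The other two ends join as well: N7-C9 forms. Those are the two bonds that form, and nothing breaks as drawn. N1-N6 and N6-N7 both remain as links in the nitrogen chain, and C2-C9 remains as a link between the carbons, though it is no longer drawn as a triple bond.

The product `CS[c:2]1[cH:9][n:7][n:6][n:1]1[Si](C)(C)C` has a new five-membered ring of three nitrogens and two carbons, closed by those two new bonds. The trimethylsilyl group now sits on ring atom N1, the methylthio group on its ring neighbour C2, and C9 keeps its hydrogen.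

Both barriers are electronic energies in the gas phase, counted from the separated molecules, on geometries from B3LYP-D3(BJ)/def2-SVP. At M06-2X/def2-TZVP this step's barrier is 23.2 kcal/mol, at ωB97M-V/def2-TZVP 20.7 kcal/mol: a move by -2.5 kcal/mol. Eight of ten of the 125 steps of its class computed alike show a move between -3.2 kcal/mol and -2.3 kcal/mol, with a median of -2.7 kcal/mol: this step lies inside that span. Add the class's median to a barrier at M06-2X/def2-TZVP: in eight of ten or more of these steps the sum lay within 0.5 kcal/mol of the barrier at ωB97M-V/def2-TZVP; on a next step of the class allow for as much. This step's own sum, 20.5 kcal/mol, misses its barrier at ωB97M-V/def2-TZVP by 0.2 kcal/mol: within the allowance.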